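What does this fluorinated ring become, bond by bond?

Look at the reacting atoms in `F[C@H:6]1[CH:3]=[CH:8][O:7]1>>F/[CH:6]=[CH:3]\[CH:8]=[O:7]`: C6 carries the fluorine and one hydrogen and is drawn as a stereocentre, while C3 and C8 carry one hydrogen each. The step drawn here, read from left to right, is a four-electron ring opening of a 2H-oxete. The reactant `F[C@H:6]1[CH:3]=[CH:8][O:7]1` is a four-membered ring of three carbons and one oxygen, with one carbon-carbon double bond in the ring. The product `[O:7]=[CH:8]/[CH:3]=[CH:6]\F` is an open chain, an aldehyde whose carbonyl carbon is attached to a fluorinated alkene. Between the two sides, O7-C6 breaks, and no pair of atoms that was unbonded in the ring becomes bonded. C3-C6 rises to a double bond. O7-C8 rises to a double bond, which makes C8 the aldehyde carbon. C8-C3 drops to a single bond. In the product, the fluorine and C8 are drawn on the same side of the C3-C6 double bond.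

Only the level of the energy changes: the geometries are those of B3LYP-D3(BJ)/def2-SVP; a reaction energy is the difference between the reactant and the product, each at its lowest located minimum; electronic energies in the gas phase are used throughout. For this step the calculation gives a reaction energy of -26.4 kcal/mol at B3LYP-D3(BJ)/def2-SVP and of -26.9 kcal/mol at B3LYP-D3(BJ)/def2-TZVP: the reaction energy shifts by -0.5 kcal/mol. Within the class, over 319 counted steps, the median shift is -0.9 kcal/mol and eight of ten fall between -1.8 kcal/mol and -0.1 kcal/mol; this step, one of those counted, lies inside that span. For a further step in this class, its reaction energy at B3LYP-D3(BJ)/def2-SVP less 0.9 kcal/mol stands for the one at B3LYP-D3(BJ)/def2-TZVP, give or take 0.9 kcal/mol, as far as that span reaches from the median; such a margin covers the move from one level to the other and says nothing of the error left at the second. On this step: -26.4 kcal/mol less 0.9 kcal/mol gives -27.3 kcal/mol, where B3LYP-D3(BJ)/def2-TZVP gives -26.9 kcal/mol; the difference, 0.4 kcal/mol, is inside the margin.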